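What did the forecaster have? It had the structures, the bonds that change, the level and the medium. It had no number of the calculation. I start from the same place, with the structures alone.

The reaction as drawn: `C[C:1](C)=[C:2](N)/[C:9](N)=[CH:4]\C>>C[C:1]1(C)[C:2](N)=[C:9](N)[CH:4]1C`.

I take the left side atom by atom. The open chain runs C1, C2, C9, C4. C1 bears two methyl groups. C4 bears one methyl group and one hydrogen. C2 and C9 each bear an amino group. Two double bonds are drawn, one between C1 and C2 and one between C9 and C4. On the right side a ring of four carbons stands closed. C1 and C4 are the ends of the chain, so the ring closes there. C1-C4 forms. C2-C1 drops to a single bond. C9-C4 drops to a single bond. C2-C9 rises to a double bond. The amino groups stay where they were, on C2 and C9. That much I can commit to from the drawing.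

Now the forecaster's reasoning. The forecaster judged this a thermal electrocyclic closure of a four-carbon diene. It reasoned that the amino groups would stand away from the bond-forming ends and would give the new bond no direct help. The forecaster argued that making this ring from an open diene would be an uphill business. It reasoned that the uphill direction would add to the barrier of this family of closures. The forecaster thought that the transition state should look like the closed ring more than the relaxed diene. It concluded that the transition state would come late. A late position should mean a new bond that is already fairly short.

Those are the stakes. I take the calculation one question at a time.

How many stages are there? The path has a single stage.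

Energy next, and the convention comes with it. Barriers are counted from the minimum at the reactant end of the path; unless something else is named they are given in electronic energy, in the gas phase, at M06-2X/def2-TZVP//B3LYP-D3(BJ)/def2-SVP.

I begin with the balance of the step. It comes to a 7.6 kcal/mol reaction energy in electronic energy between the minima at the two ends of the path at M06-2X/def2-TZVP//B3LYP-D3(BJ)/def2-SVP in the gas phase.

Now the climb, the main question of this step. The calculation puts it at a 47.1 kcal/mol barrier in electronic energy above the minimum at the reactant end of the path at M06-2X/def2-TZVP//B3LYP-D3(BJ)/def2-SVP in the gas phase. The blind forecast of 38.0 kcal/mol for the barrier in electronic energy above the minimum at the reactant end of the path at M06-2X/def2-TZVP//B3LYP-D3(BJ)/def2-SVP in the gas phase lies 9.1 kcal/mol under the calculated value.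

I turn to geometry and to the one bond that is new. For a yardstick I take a C1-C4 distance of 1.59 Å at the product end of the path. Against it stands a C1-C4 distance of 2.23 Å at the transition state. The forecast of 2.15 Å for C1-C4 is 0.08 Å shorter than the calculated value and counts as a hit.

Next I want the electrons, and I need their bookkeeping. The charges are IAO charges and the bond orders are of Wiberg's kind, in the IAO basis, at B3LYP-D3(BJ)/def2-SVP.

I begin with the two ring-closing atoms. For the dimethyl end I note C1 with a charge of -0.06 e at the reactant end of the path and C1 with a charge of 0.02 e at the transition state. For the methyl end I note C4 with a charge of -0.22 e at the reactant end of the path and C4 with a charge of -0.16 e at the transition state.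

Where on the path does the saddle point stand? I go through the bonds one by one. The new bond carries a C1-C4 bond order of 0.51, and C1-C4 has covered 52% of the way to its product bond order. The three bonds along the chain show a C2-C1 bond order of 1.24, a C2-C9 bond order of 1.42 and a C9-C4 bond order of 1.27. The blind forecast that the transition state would be late does not hold: the transition state is central.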